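`N#C[C:7]1=[CH:6]CC[CH:1]=[CH:8]1.O=[N+]([O-])[CH:2]=[CH2:9]`

Two new bonds have to be made here: C6-C9 forms and C1-C2 forms. Inside the diene `N#C[C:7]1=[CH:6]CC[CH:1]=[CH:8]1`, C6-C7 drops to a single bond, C8-C1 drops to a single bond, and C7-C8 rises to a double bond. In nitroethene, `[CH2:9]=[CH:2][N+](=O)[O-]`, C9-C2 drops to a single bond. The cyano group stands on C7 and the nitro group on C2. The whole change, with labels, is `N#C[C:7]1=[CH:6]CC[CH:1]=[CH:8]1.O=[N+]([O-])[CH:2]=[CH2:9]>>N#C[C:7]1=[CH:8][C@H:1]2CC[C@@H:6]1[CH2:9][C@@H:2]2[N+](=O)[O-]`. At the saddle point the reacting atoms form a ring of six atoms, and the approach is exo.

So much can be read from the drawings. What is open is the price of the step. How high is the barrier? From where is it counted? And how does the answer depend on the method that is asked?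

A convention comes in at this point: unless something else is named, an energy here is an electronic energy at ωB97M-V/def2-TZVP on geometries from B3LYP-D3(BJ)/def2-SVP in the gas phase, and a barrier is counted from the separated molecules. For this saddle point the calculation gives a barrier in electronic energy above the separated molecules at ωB97M-V/def2-TZVP//B3LYP-D3(BJ)/def2-SVP in the gas phase that comes to 16.8 kcal/mol.

Is there a second starting point for the count, once the two molecules have met? The same saddle point also has a barrier in electronic energy above the complex of the two partners at ωB97M-V/def2-TZVP//B3LYP-D3(BJ)/def2-SVP in the gas phase that comes to 23.5 kcal/mol. At the level of the geometries, counted from the complex of the two partners the barrier in electronic energy at B3LYP-D3(BJ)/def2-SVP in the gas phase is 9.5 kcal/mol higher than counted from the separated molecules. One caution: in a basis of this size each partner borrows the other's basis functions once the two are close, which lowers the complex and the transition state by a few kcal/mol against the separated molecules (basis-set superposition).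

Next comes the method. What do other levels make of the same geometries? Side by side, keeping the structures of the saddle point and of the minima on both sides as B3LYP-D3(BJ)/def2-SVP gave them, the barrier in electronic energy above the separated molecules in the gas phase is 8.3 kcal/mol at B3LYP-D3(BJ)/def2-SVP, 18.5 kcal/mol at B3LYP/6-31G(d), 15.3 kcal/mol at M06-2X/def2-TZVP, 13.5 kcal/mol at ωB97X-D/def2-SVP and 16.8 kcal/mol at ωB97M-V/def2-TZVP. Taken one at a time against the geometry's own level, going from B3LYP-D3(BJ)/def2-SVP to B3LYP/6-31G(d)//B3LYP-D3(BJ)/def2-SVP, in electronic energy in the gas phase, raises the barrier, counted from the separated molecules, by 10.2 kcal/mol. Likewise, going from B3LYP-D3(BJ)/def2-SVP to M06-2X/def2-TZVP//B3LYP-D3(BJ)/def2-SVP, in electronic energy in the gas phase, raises the barrier, counted from the separated molecules, by 7.0 kcal/mol. For the remaining comparison, going from B3LYP-D3(BJ)/def2-SVP to ωB97X-D/def2-SVP//B3LYP-D3(BJ)/def2-SVP, in electronic energy in the gas phase, raises the barrier, counted from the separated molecules, by 5.2 kcal/mol.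

What is left is the medium around the two molecules. What does a solvent model do to the count? For acetonitrile, going from the gas phase to a conductor-like polarizable continuum model of acetonitrile at B3LYP-D3(BJ)/def2-SVP, in electronic energy, moves the barrier, counted from the separated molecules, by 0.7 kcal/mol, which counts as about the same. With the other model of that solvent, going from the gas phase to the SMD (solvation model based on density) continuum model of acetonitrile at B3LYP-D3(BJ)/def2-SVP, in electronic energy, moves the barrier, counted from the separated molecules, by 0.7 kcal/mol, which counts as about the same. For toluene, going from the gas phase to a conductor-like polarizable continuum model of toluene at B3LYP-D3(BJ)/def2-SVP, in electronic energy, moves the barrier, counted from the separated molecules, by 0.4 kcal/mol, which counts as about the same. With the density-based model, going from the gas phase to the SMD (solvation model based on density) continuum model of toluene at B3LYP-D3(BJ)/def2-SVP, in electronic energy, raises the barrier, counted from the separated molecules, by 1.2 kcal/mol.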